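We put the whole molecule on the board: `[N:1]1([CH2:8][C@H](COc2ccc(c(Cl)c2)Cl)O)[CH2:5][CH2:4][CH:7]([OH:3])[CH2:2][CH2:6]1`. Both energies and geometries rest on a neural network potential, OrbMol v2.

We walk in from the aromatic end. A benzene ring carries chlorine on neighbouring carbons, and an ether oxygen leaves that ring further along. From the oxygen we step to a methylene group, then to a carbon bearing a hydroxyl group and a hydrogen, the one stereocentre of the drawing, and then to methylene C8. C8 is bonded to N1, and here the chain ends and the saturated ring begins. N1 is a tertiary amine nitrogen, bonded to C8, C5 and C6. Going round, we read N1-C5, C5-C4, C4-C7, C7-C2, C2-C6 and C6-N1. C7 lies across the ring from N1 and carries hydroxyl oxygen O3. All the ring atoms are the moving part, and the long arm on N1 rides along with them.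

The motion is a piperidine ring passing out of its chair.

The drawing leaves several things open, and we write them down as questions. Do C8 and O3 sit axial or equatorial in the chair we start from? Must a chair holding an axial group be the lower of the two? What shape does the ring reach? How much does its total pucker change, and how far does the pyramid at N1 open? What does the trip cost, and where does the end lie against the start?

We take the ring substituents first. C8 on N1 is equatorial and O3 on C7 is axial in the starting chair. A chair with an axial group need not be the lower of the ring's two chairs.

Now we follow the ring itself. A chair lies at the start and a twist-boat at the end. In the chair the total pucker of the ring is 0.57 Å, at the saddle point 0.56 Å, in the twist-boat 0.76 Å.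

We turn to the nitrogen. The sum of the three bond angles at N1 goes from about 335° in the chair to 345° at the transition state and to about 345° in the twist-boat.

Counting starts at the starting form, in gas-phase electronic energy, unless noted. The ring makes a climb of 11.7 kcal/mol in electronic energy to the saddle point, and the free energy treatment gives a barrier of 11.5 kcal/mol in free energy at 298 K, low modes treated after Grimme. The barrier rests on a single initial conformer.

The end lies 7.2 kcal/mol above the start in electronic energy. In free energy at 298 K, the end minus the start is 6.7 kcal/mol. The potential imitates ωB97M-V/def2-TZVPD. The twist-boat sits behind a barrier of 4.5 kcal/mol in electronic energy for the way back. The step stops before the opposite chair, which was not computed.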